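`Br[C:7]#[N+:1][O-:9].COC[C:3](C(F)F)=[O:2]`

In the step below, which bonds are new on the product side, which are gone, and what do the molecules carry at the reacting atoms?

A bromine sits on C7 of `Br[C:7]#[N+:1][O-:9]`, and a methoxymethyl group and a difluoromethyl group sit on C3 of `COC[C:3](C(F)F)=[O:2]`; the product as drawn is `COC[C@@:3]1(C(F)F)[O:9][N:1]=[C:7](Br)[O:2]1`.

The step drawn here, read from left to right, is a 1,3-dipolar cycloaddition of a nitrile oxide to a carbonyl group.

The left side holds two separate molecules. In the nitrile oxide, the atoms C7, N1 and O9 form a chain, with a triple bond C7-N1, a formal positive charge on N1 and a formal negative charge on O9. The ketone has its carbonyl group in the double bond between C3 and O2. Of the two carbon groups on C3, one bears two fluorines on the carbon next to C3, and the other bears a methoxy oxygen one carbon away from C3. The right side holds one neutral molecule with a five-membered ring. Two bonds form: the new bond C7-O2 joins the nitrile oxide carbon to the carbonyl oxygen, and the new bond O9-C3 joins the oxide oxygen to the carbonyl carbon. No bond is gone outright on the product side. C7-N1 drops to a double bond, and O2-C3 drops to a single bond. The formal charges on N1 and O9 are absent from the product. C3 is drawn there with a defined configuration.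

The two reaction energies told here are taken between the separate, relaxed molecules of the two sides, as the product side's energy less the reactant side's; a single level serves throughout, B3LYP-D3(BJ)/def2-SVP in the gas phase, for geometries and harmonic frequencies too; in this class two molecules become one; 298.15 K, every species an ideal gas at 1 atm; the entropy term means minus the temperature times the entropy of the product side less that of the reactant side, so lost entropy shows as a plus.

A correction of +16.8 kcal/mol leads from this step's reaction energy of -39.1 kcal/mol in electronic energy to -22.3 kcal/mol in free energy.

The entropy term alone comes to +15.2 kcal/mol: the product is one molecule where two moved and turned freely, and that motion is now vibration; beside the entropy term stands +1.6 kcal/mol of zero-point energy and thermal enthalpy.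

Whatever the class, over 30,148 computed steps in which two molecules become one, the largest with 28 non-hydrogen atoms, the correction has a median of +18.1 kcal/mol, and four in five lie between +16.0 kcal/mol and +19.8 kcal/mol; without a class to go by, the rule by the count of molecules gives the estimate: the electronic reaction energy plus 18.1 kcal/mol, with a margin of 2.1 kcal/mol. That margin comes from the classes counted, most of them cycloadditions, and does not hold for every class: many steps that join two molecules add only about 15 kcal/mol.

Counting this class alone, 75 steps give a median correction of +17.4 kcal/mol, four in five between +16.2 kcal/mol and +18.4 kcal/mol; the step told here stands inside that range.

The reaction energy in free energy of a further step of this class is estimated as its electronic reaction energy plus 17.4 kcal/mol, the margin being 1.2 kcal/mol, and at least four in five of the counted corrections lie that near the median; neither margin says how accurate a reaction energy is at this level: each measures the spread of the correction.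

For this step the estimate by the count of molecules is -21.0 kcal/mol, the computed value -22.3 kcal/mol: 1.3 kcal/mol away, inside the count's margin of 2.1 kcal/mol.

Worked with the class's median, -39.1 kcal/mol plus 17.4 kcal/mol comes to -21.7 kcal/mol, which lies 0.6 kcal/mol from the computed -22.3 kcal/mol, inside the class's margin of 1.2 kcal/mol; the nearer estimate is the class's. This step's electronic reaction energy is better taken from ωB97M-V/def2-TZVP, which on the same geometries gives -47.2 kcal/mol.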